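Which groups sit at the reacting atoms of `Fc1cccc([N:3]=[N+:4]=[N-:1])c1.CCO[C:6](C)=[CH2:8]>>CCO[C@:6]1(C)[N:1]=[N:4][N:3](c2cccc(F)c2)[CH2:8]1`? On the azide, N3 carries an aryl ring with a fluorine on it, N4 is the central nitrogen and N1 is the bare terminal nitrogen. On the alkene, C6 carries an ethoxy group and a methyl group, while C8 is a methylene end. Two bonds form, N3-C8 and N1-C6. The drawn product ring has five atoms: N1, N4, N3, C8 and C6.

As drawn, from left to right, this step is a 1,3-dipolar cycloaddition of an azide to an alkene.

How hard should this be, judged from the structures alone? The forecaster reasoned that the ethoxy group would push electron density into the double bond. It reasoned that C8 would then be the nucleophilic end and, mistakenly, that C8 would pair well with N3; the azide's electrophilic end is in fact the terminal N1. The fluorine should trim the barrier slightly. Bending the linear azide would still cost energy, and the doubly substituted C6 should add resistance.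

What should the step release? Two pi bonds would give way to two new single bonds, and the azide would lose its cumulated arrangement. The weak nitrogen-nitrogen linkage kept in the ring should hold that release back.

How high is the saddle point in the calculation? The level is ωB97M-V/def2-TZVP//B3LYP-D3(BJ)/def2-SVP in the gas phase, the energies are given in electronic energy and a barrier is counted from the separated molecules, unless something else is named. The calculation places the step at a barrier of 27.1 kcal/mol at ωB97M-V/def2-TZVP//B3LYP-D3(BJ)/def2-SVP in the gas phase, in electronic energy, above the separated molecules. The blind forecast of 19.0 kcal/mol for the barrier in electronic energy above the separated molecules at ωB97M-V/def2-TZVP//B3LYP-D3(BJ)/def2-SVP in the gas phase came out 8.1 kcal/mol too low.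

That number is one kind of energy among several, and the next question is what each kind makes of the same saddle point. The ladder starts with a barrier of 27.7 kcal/mol at ωB97M-V/def2-TZVP//B3LYP-D3(BJ)/def2-SVP in the gas phase, in electronic energy with zero-point energy, above the separated molecules. Its next rung is a barrier of 27.4 kcal/mol at ωB97M-V/def2-TZVP//B3LYP-D3(BJ)/def2-SVP in the gas phase, in enthalpy, above the separated molecules.

The free energy of activation is the Gibbs free energy gap between the saddle point and the separated molecules, the quantity that enters a rate constant. The harmonic treatment yields a barrier of 39.9 kcal/mol at ωB97M-V/def2-TZVP//B3LYP-D3(BJ)/def2-SVP in the gas phase, in free energy (harmonic, 1 atm), above the separated molecules. The low modes enter next, with a barrier of 41.4 kcal/mol at ωB97M-V/def2-TZVP//B3LYP-D3(BJ)/def2-SVP in the gas phase, in free energy (low modes after Grimme, 1 atm), above the separated molecules. The other standard state shows a barrier of 38.0 kcal/mol at ωB97M-V/def2-TZVP//B3LYP-D3(BJ)/def2-SVP in the gas phase, in free energy (harmonic, 1 M), above the separated molecules. With the low modes it shows a barrier of 39.5 kcal/mol at ωB97M-V/def2-TZVP//B3LYP-D3(BJ)/def2-SVP in the gas phase, in free energy (low modes after Grimme, 1 M), above the separated molecules.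

What do other levels say about the same structures? Level after level on the same structures (the saddle point and the minima on both sides, from B3LYP-D3(BJ)/def2-SVP), the barrier in electronic energy above the separated molecules in the gas phase reads 19.7 kcal/mol at B3LYP-D3(BJ)/def2-SVP, 24.3 kcal/mol at M06-2X/6-31G(d), 24.8 kcal/mol at ωB97X-D/def2-SVP, 28.8 kcal/mol at ωB97X-D/def2-TZVP and 27.1 kcal/mol at ωB97M-V/def2-TZVP.

Taken one at a time, each level can stand against the one that made the geometries. From B3LYP-D3(BJ)/def2-SVP to M06-2X/6-31G(d)//B3LYP-D3(BJ)/def2-SVP the barrier, counted from the separated molecules, rises by 4.6 kcal/mol; both barriers are in electronic energy in the gas phase. In the next pairing, from B3LYP-D3(BJ)/def2-SVP to ωB97X-D/def2-SVP//B3LYP-D3(BJ)/def2-SVP the barrier, counted from the separated molecules, rises by 5.1 kcal/mol; both barriers are in electronic energy in the gas phase. In the third pairing, from B3LYP-D3(BJ)/def2-SVP to ωB97X-D/def2-TZVP//B3LYP-D3(BJ)/def2-SVP the barrier, counted from the separated molecules, rises by 9.1 kcal/mol; both barriers are in electronic energy in the gas phase.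

Where does the step lead? The path ends with a -26.7 kcal/mol reaction energy at ωB97M-V/def2-TZVP//B3LYP-D3(BJ)/def2-SVP in the gas phase, in electronic energy, between the minima at the two ends of the path. The same step shows a -21.0 kcal/mol reaction energy at B3LYP-D3(BJ)/def2-SVP in the gas phase, in electronic energy, between the minima at the two ends of the path. It also shows a -28.6 kcal/mol reaction energy at ωB97M-V/def2-TZVP//B3LYP-D3(BJ)/def2-SVP in the gas phase, in electronic energy, between the separate, relaxed molecules of the two sides. The blind forecast of -26.0 kcal/mol for the reaction energy in electronic energy between the separate, relaxed molecules of the two sides at ωB97M-V/def2-TZVP//B3LYP-D3(BJ)/def2-SVP in the gas phase came out 2.6 kcal/mol too high.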